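The reactant is a five-membered ring that holds two adjacent carbonyl groups. In `CC(=O)c1ccc([C:7]2=[C:3](C)[C:4](=[O:1])[C:6](=[O:10])[O:5]2)cc1`, C6 carries O10 and is bonded to the ring oxygen O5 and to C4, a carbonyl carbon bearing O1. Next to C4 stands C3 with its methyl group, and C3 is double-bonded to C7. That carbon bears O5 and a phenyl ring with an acetyl group in the para position. The step as drawn is `CC(=O)c1ccc([C:7]2=[C:3](C)[C:4](=[O:1])[C:6](=[O:10])[O:5]2)cc1>>CC(=O)c1ccc([C:7]([C:3](C)=[C:4]=[O:1])=[O:5])cc1.[C-:6]#[O+:10]`. As drawn, from left to right, this step is a loss of carbon monoxide from a furan-2,3-dione to an alpha-oxoketene. Two bonds break, O5-C6 and C6-C4. C6 leaves with O10 as `[C-]#[O+]`, and `CC(=O)c1ccc([C:7](=[O:5])[C:3](C)=[C:4]=[O:1])cc1` remains. In the drawing O5-C7 rises to a double bond, C3-C7 drops to a single bond, C4-C3 rises to a double bond and C6-O10 rises to a triple bond.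

The forecaster reasoned that C6-C4 would be weakened by repulsion between two adjacent carbonyl carbons. It argued that breaking this bond should give a ketene carbon stabilised by conjugation through C3 and C7. The forecaster expected lone-pair donation from O5 into the C6 carbonyl to strengthen O5-C6. It concluded that C6-C4 would stretch first and that O5-C6 would follow. The forecaster pictured this as a single event with one transition state and no intermediate. The transition state should sit roughly midway along the path, with the ring opened and carbon monoxide not yet free. The forecaster reasoned that aryl conjugation at C7 and the methyl group on C3 would stabilise the emerging ketene. That stabilisation should keep the barrier within thermally accessible range.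

Unless something else is named, an energy here is an electronic energy at B3LYP-D3(BJ)/def2-SVP in the gas phase, and a barrier is counted from the minimum at the reactant end of the path. By bond order is meant the Wiberg bond order in the IAO basis. Take C6 and its two ring neighbours, O5 and C4: 1% into the stretch of the path in which the bonds change, the electronic energy at B3LYP-D3(BJ)/def2-SVP in the gas phase stands at 7.2 kcal/mol above the minimum at the reactant end of the path; O5-C6 is 1.45 Å long (bond order 0.91), C6-C4 is 1.62 Å long (0.84).

Where does the transition state lie? The transition state lies at 54% of the stretch of the path in which the bonds change. Around C6 at that point, 54% into the stretch of the path in which the bonds change, the electronic energy at B3LYP-D3(BJ)/def2-SVP in the gas phase stands at 35.4 kcal/mol above the minimum at the reactant end of the path; O5-C6 is 2.13 Å long (bond order 0.21), C6-C4 is 2.15 Å long (0.30). At 54% of that stretch the path is not yet at its end: the energy there lies 10.1 kcal/mol above the minimum at the product end of the path. The calculation gives a reaction energy in electronic energy between the minima at the two ends of the path at B3LYP-D3(BJ)/def2-SVP in the gas phase that comes to 25.3 kcal/mol.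

How high is the climb? The path has a barrier of 35.4 kcal/mol in electronic energy above the minimum at the reactant end of the path at B3LYP-D3(BJ)/def2-SVP in the gas phase. Beside it stands a barrier of 32.9 kcal/mol in electronic energy above the minimum at the reactant end of the path at ωB97M-V/def2-TZVP//B3LYP-D3(BJ)/def2-SVP in the gas phase. The blind forecast of 34.0 kcal/mol for the barrier in electronic energy above the minimum at the reactant end of the path at B3LYP-D3(BJ)/def2-SVP in the gas phase came out 1.4 kcal/mol too low, which counts as a hit.

Do O5-C6 and C6-C4 change together or one after the other? O5-C6 reaches half of its change at 26% of the stretch of the path in which the bonds change, and C6-C4 reaches half of its change at 43% of that stretch. As for the sequence, the blind forecast that C6-C4 would change before O5-C6 along the path does not hold: along the path O5-C6 changes before C6-C4. The forecast that the path would run in one stage holds: along the path the bonds change in one stage. On the position of the saddle point, the forecast that the transition state would be central does not hold: judged by how far the bond changes have come, the transition state is late. With the geometries unchanged, a better level, ωB97M-V/def2-TZVP, gives this step a reaction energy of +17.2 kcal/mol.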